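All the forecaster had to go on was the drawing: the structures, the bonds that change, the level, the medium and the question put to it. It saw no number of any kind from the calculation, neither an energy nor a length. The step as drawn is `CCOC(=O)[C:1]#[N+:6][S-:5].C[C:8]1=[CH:7]C1>>CCOC(=O)[C:1]1=[N:6][S:5][C@:8]2(C)C[C@H:7]12`. The step drawn here, read from left to right, is a 1,3-dipolar cycloaddition of a nitrile sulfide to an alkene. Partner A is `CCOC(=O)[C:1]#[N+:6][S-:5]`, which bears C1, S5 and N6, and partner B is `C[C:8]1=[CH:7]C1`, which bears C7 and C8.

Reading the drawing as a chemist would, C1 carries the ester group and is triple-bonded to N6. N6 has the formal positive charge, and the terminal S5 has the formal negative one. In the other molecule, C7 and C8 share the double bond inside a three-membered ring, and C8 also bears the methyl group. Two bonds form, C1-C7 and S5-C8. C7-C8 drops to a single bond, and C1-N6 drops to a double bond. The product has a five-membered ring fused to a three-membered ring.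

The forecaster reasoned that both partners would be very reactive. It reasoned that the ester group would pull down the empty orbital of partner A and make C1 the electrophilic end of the dipole. It thought that the methyl group would polarize the alkene and leave C7 as the nucleophilic carbon. The forecaster concluded that the barrier should be low and that the transition state should be early, with long forming bonds. The forecaster expected C1-C7 to sit near a normal distance for a developing cycloaddition bond with an electron-poor partner. The forecaster reasoned that a large, soft sulfur would make a considerably longer contact to C8.

Now to the calculation, where the level is PBE0-D3(BJ)/def2-TZVP//B3LYP-D3(BJ)/def2-SVP in the gas phase and the energies are given in electronic energy, unless something else is named; a barrier is counted from the separated molecules. Over the whole step it gives a reaction energy in electronic energy between the separate, relaxed molecules of the two sides at PBE0-D3(BJ)/def2-TZVP//B3LYP-D3(BJ)/def2-SVP in the gas phase that comes to -82.8 kcal/mol. How high is the climb to get there? With the saddle point and the minima on both sides kept as optimised at B3LYP-D3(BJ)/def2-SVP, the barrier in electronic energy above the separated molecules in the gas phase comes to 2.5 kcal/mol at B3LYP-D3(BJ)/def2-TZVP, 3.3 kcal/mol at M06-2X/6-31G(d), 4.9 kcal/mol at ωB97X-D/6-311+G(d,p) and 2.1 kcal/mol at PBE0-D3(BJ)/def2-TZVP. The blind forecast of 8.0 kcal/mol for the barrier in electronic energy above the separated molecules at PBE0-D3(BJ)/def2-TZVP//B3LYP-D3(BJ)/def2-SVP in the gas phase was 5.9 kcal/mol too high.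

On the frontier orbitals of the two molecules, the gap from the HOMO of partner B to the LUMO of partner A at B3LYP-D3(BJ)/def2-SVP, 4.2 eV, is smaller than the gap from the HOMO of partner A to the LUMO of partner B at B3LYP-D3(BJ)/def2-SVP, 6.9 eV. Getting each partner into its saddle-point shape has a price, and the electronic distortion energy of partner B at B3LYP-D3(BJ)/def2-SVP in the gas phase, 3.9 kcal/mol, is smaller than that of partner A, 8.0 kcal/mol. Set against those costs stands an electronic interaction energy of -12.2 kcal/mol between the two distorted partners at the transition state at B3LYP-D3(BJ)/def2-SVP in the gas phase.

Next comes the geometry of the saddle point, and the carbon-carbon contact is the place to begin. The optimised structure has C1-C7 at 2.32 Å at the transition state. The forecast of 2.20 Å for C1-C7 was 0.12 Å too short, which counts as a hit. The sulfur contact stands at S5-C8 at 3.02 Å. The forecast of 2.62 Å for S5-C8 was 0.40 Å too short. For scale, the calculation has C1-C7 at 1.49 Å at the product end of the path and S5-C8 at 1.83 Å.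

How far have the bonds come by the top of the climb? The charges are IAO charges and the bond orders are of Wiberg's kind, in the IAO basis, at B3LYP-D3(BJ)/def2-SVP. The two new bonds show a C1-C7 bond order of 0.20 at the transition state and an S5-C8 bond order of 0.14. The two bonds already in place show a C1-N6 bond order of 2.17 and a C7-C8 bond order of 1.69. C1-C7 has made 19% of its change in bond order, and S5-C8 has made 15% of its change in bond order. The two forming bonds have made 17% of their change in bond order on average. The same structure has a synchronicity of 0.86 at the transition state. Along the path the bonds change in one stage. The blind forecast that the transition state would be early holds: the transition state is early.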